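`CC(=O)O[C:9]1=[C:8](C(C)(C)C)[O:6][C:3](=[O:5])[C:2]1=O>>CC(=O)O[C:9]([C:8](C(C)(C)C)=[O:6])=[C:2]=O.[C-:3]#[O+:5]`

`CC(C)(C)[C:8]1=[C:9](c2ccco2)[C:2](=[O:10])[C:3](=[O:5])[O:6]1>>CC(C)(C)[C:8]([C:9](c1ccco1)=[C:2]=[O:10])=[O:6].[C-:3]#[O+:5]`

The pair shown is made of two reactions of a single class: from left to right as drawn, a loss of carbon monoxide from a furan-2,3-dione to an alpha-oxoketene each time.

The single change between the two structures is the group on C9: an acetoxy group, bound through its ester oxygen, in the acetoxy member, and a 2-furyl group, bound through the ring carbon next to the furan oxygen, in the 2-furyl member. Each left-hand side is one molecule with a five-membered dione ring. The ring runs O6, C3, C2, C9, C8: C3 and C2 are carbonyl carbons, C3 bears O5, C9 and C8 share the ring double bond, and C8 carries a tert-butyl group. Each right-hand side is two molecules: carbon monoxide, made of C3 and O5, and an open chain in which C8 is a ketone carbon bearing O6, and C9 is doubly bonded to C2, the ketene carbon. In both members O6-C3 and C3-C2 break. No two atoms that stand unbonded on the left-hand side are bonded on the right-hand side. O6-C8 rises to a double bond, C2-C9 rises to a double bond, and C9-C8 drops to a single bond. C3-O5, a double bond on the left-hand side, is a triple bond on the right-hand side. The varied group sits directly on C9, an atom whose bonds change: on the left-hand side C9 is a ring alkene carbon between C8 and C2, and on the right-hand side it links the ketene unit to the ketone carbon.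

The same structures, those optimised at B3LYP-D3(BJ)/def2-SVP, are used at both levels; right-hand side less left-hand side, taken between the separate, relaxed molecules of the two sides: that is either member's reaction energy; the four reaction energies are electronic energies, computed for the gas phase; a difference of 1.0 kcal/mol or less is too close to call; above that, the lower reaction energy is the more negative or less positive one.

For the reaction energy at M06-2X/def2-TZVP the calculation returns 20.6 kcal/mol for the acetoxy member and 15.5 kcal/mol for the 2-furyl member; the difference comes to 5.1 kcal/mol, and the lower value belongs to the 2-furyl member.

At ωB97M-V/def2-TZVP the reaction energy of the acetoxy member is 19.3 kcal/mol and that of the 2-furyl member 16.0 kcal/mol; the difference comes to 3.3 kcal/mol, and the lower value belongs to the 2-furyl member.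

Subtracting the acetoxy member's reaction energy from the 2-furyl member's gives the energy of a formal exchange: the 2-furyl member's reaction forwards, the acetoxy member's backwards.

The shifts from M06-2X/def2-TZVP to ωB97M-V/def2-TZVP are -1.3 kcal/mol (the acetoxy member) and +0.5 kcal/mol (the 2-furyl member); the difference reads -5.1 kcal/mol at M06-2X/def2-TZVP and -3.3 kcal/mol at ωB97M-V/def2-TZVP and so changes by 1.8 kcal/mol.

The count for this class covers 345 pairs built from 238 reactions: by size, reaction energies shift by 0.6 kcal/mol in the median and differences change by 0.2 kcal/mol; eight in ten differences change by no more than 0.7 kcal/mol; for the 197 pairs that can be ranked at M06-2X/def2-TZVP, the ranking at ωB97M-V/def2-TZVP is the same in 184, reversed in none and too close to call in 13; that count includes this pair.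

For a pair of the class that was not counted, the difference at M06-2X/def2-TZVP is kept as the estimate at ωB97M-V/def2-TZVP, with 0.7 kcal/mol either way covering eight cases out of ten; of the 197 ranked pairs the ranking survives in 184; the 0.2 kcal/mol of a difference compares with 0.6 kcal/mol for a reaction energy on its own: at least double; what is measured is the change of level, not the error of either level.

This pair: a change of 1.8 kcal/mol in the difference, outside the 0.7 kcal/mol that covers eight pairs in ten; and the 2-furyl member keeps the lower reaction energy from M06-2X/def2-TZVP to ωB97M-V/def2-TZVP.

How often such an estimate holds was counted on some computed cases of the class; for further cases it may hold less often.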